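`c1coc(/[CH:8]=[CH:9]/[CH:5]=[CH2:7])c1.c1coc(C[CH:4]=[O:2])n1`

One group is all that differs here: the substituent on C8 of the diene is 2-furyl in one member and methyl in the other. Drawn out, the 2-furyl member is `c1coc(/[CH:8]=[CH:9]/[CH:5]=[CH2:7])c1.c1coc(C[CH:4]=[O:2])n1>>c1coc([C@@H:8]2[CH:9]=[CH:5][CH2:7][C@H:4](Cc3ncco3)[O:2]2)c1` and the methyl member is `C/[CH:8]=[CH:9]/[CH:5]=[CH2:7].c1coc(C[CH:4]=[O:2])n1>>C[C@@H:8]1[CH:9]=[CH:5][CH2:7][C@H:4](Cc2ncco2)[O:2]1`. Both dienes meet the same aldehyde, `[O:2]=[CH:4]Cc1ncco1`. Reading the labels: two bonds form, C7-C4 and C8-O2, and the new ring has six atoms, O2 among them. C5-C9 rises to a double bond, while C7-C5 and C9-C8 drop to single bonds and C4-O2 drops to a single bond. Worth keeping: the varied group is bonded directly to C8, an atom that gains a bond, at the opposite end of the diene from C7. Both transition states carry the label endo, with the reacting atoms in a ring of six.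

Two things to settle. What does the swap do to the barrier? And what happens at each new bond, starting with the one on the substituted carbon?

What follows is electronic energy at ωB97M-V/def2-TZVP on geometries from B3LYP-D3(BJ)/def2-SVP in the gas phase, with each barrier counted from the separated molecules, wherever nothing else is named. For the swap itself, going from the 2-furyl member to the methyl member lowers the barrier in electronic energy above the separated molecules at ωB97M-V/def2-TZVP//B3LYP-D3(BJ)/def2-SVP in the gas phase by 1.4 kcal/mol, from 20.5 kcal/mol to 19.1 kcal/mol. A second look at the same pair: the 2-furyl member has a 15.1 kcal/mol barrier in electronic energy above the separated molecules at B3LYP-D3(BJ)/def2-SVP in the gas phase for the 2-furyl member. The methyl member has a 14.1 kcal/mol barrier in electronic energy above the separated molecules at B3LYP-D3(BJ)/def2-SVP in the gas phase for the methyl member.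

Now the transition states, bond by bond. Bond orders are Wiberg bond orders in the IAO basis, at B3LYP-D3(BJ)/def2-SVP. C8-O2 comes up for inspection here, the bond at the carbon that carries the varied group. How long is it in each member? C8-O2 at the transition state of the 2-furyl member, 2.26 Å, is longer than that bond at the transition state of the methyl member, 2.11 Å. How far has it come in terms of bond order? The share of its change in bond order that C8-O2 has made at the transition state of the methyl member, 32%, is larger than that at the transition state of the 2-furyl member, 25%. Next, the opposite end of the diene, where C7 meets C4: does anything differ there too? C7-C4 at the transition state of the 2-furyl member, 1.87 Å, is shorter than that bond at the transition state of the methyl member, 1.98 Å. The share of its change in bond order that C7-C4 has made at the transition state of the 2-furyl member, 57%, is larger than that at the transition state of the methyl member, 50%.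

Within one member, which of the two new bonds has come further? Taking the members one at a time, C7-C4 is further along than C8-O2 at the transition state of the 2-furyl member. At the transition state of the methyl member, C7-C4 is further along than C8-O2. Where on the path does the saddle point sit? The transition state is central in both members. Where does each step end? The reaction energy in electronic energy between the separate, relaxed molecules of the two sides at ωB97M-V/def2-TZVP//B3LYP-D3(BJ)/def2-SVP in the gas phase for the methyl member, -30.3 kcal/mol, is lower than that for the 2-furyl member, -24.5 kcal/mol.

Does the barrier go along with the C8-O2 distance at the transition state?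

In this pair the lower barrier in electronic energy above the separated molecules at ωB97M-V/def2-TZVP//B3LYP-D3(BJ)/def2-SVP in the gas phase goes with the shorter C8-O2 distance at the transition state.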